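The groups on the reacting atoms can be read directly from the reaction as drawn, `C/[N+:7]([CH2-:3])=[CH:9]\C#N.C[C:8]#[C:5]Br>>C[N:7]1[CH2:3][C:5](Br)=[C:8](C)[C@@H:9]1C#N`. One partner, `C/[N+:7]([CH2-:3])=[CH:9]\C#N`, is an open chain of three atoms with carbon at both ends. Its central atom, N7, carries a methyl group and a formal positive charge. C3 is a methylene end with a formal negative charge, and it has no substituent apart from its two hydrogens. C9 stands double-bonded to N7 and carries one hydrogen and a cyano group. The other partner, `C[C:8]#[C:5]Br`, has a carbon-carbon triple bond between C8 and C5. C8 carries a methyl group and C5 a bromine atom, so the two ends of the triple bond differ. The product, `C[N:7]1[CH2:3][C:5](Br)=[C:8](C)[C@@H:9]1C#N`, shows how the ends pair up. It is a five-membered ring with one nitrogen and four carbons. Two bonds form in this step, C9-C8 and C3-C5, so the methylene carbon is joined to the carbon bearing bromine, and the carbon bearing the cyano group is joined to the carbon bearing methyl. The triple bond C8-C5 drops to a double bond inside the ring, and the double bond N7-C9 drops to a single bond. The methyl and cyano groups therefore stand on neighbouring ring carbons, and the bromine stands next to the ring methylene. N7 keeps its methyl group and bears no formal charge in the product, and C3 bears none either. C9 keeps its hydrogen and its cyano group and is the one stereocentre, drawn with a defined configuration. Every atom of both partners reappears in the product, the bromine included. How high is the barrier to this ring closure?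

Energies are electronic, at B3LYP-D3(BJ)/def2-SVP; the barrier is counted from the complex of the two partners; each number in a solvent rests on single points at the gas-phase geometries and is set against the gas phase; 0.5 kcal/mol or less counts as about the same. For this ring closure the calculation finds a barrier of 7.2 kcal/mol in the gas phase. With the conductor-like model, acetonitrile raises the barrier by 0.9 kcal/mol; toluene raises it by 0.4 kcal/mol: the second counts as about the same as in the gas phase. With SMD, acetonitrile raises the barrier by 0.4 kcal/mol; toluene raises it by 0.1 kcal/mol: both count as about the same as in the gas phase. Which of the two continuum models is used, the conductor-like one or SMD, moves the barrier by no more than 0.5 kcal/mol for either solvent. Charges are IAO charges. The labelled atoms are the chain atoms C3, N7 and C9 and the triple-bond carbons C5 and C8; at these atoms the new bonds C9-C8 and C3-C5 form, C8-C5 drops to a double bond and N7-C9 drops to a single bond. At the transition state the labelled atoms bear 0.12 e less charge, signs aside, than at the reactant end of the path. Take 100 steps computed alike whose labelled atoms bear over 0.10 e less charge, signs aside, at the transition state: acetonitrile in the conductor-like model lowers the barrier in 31 of them, leaves it about the same in 36 and raises it in 33; this step is among the 33 with the higher barrier; in SMD acetonitrile leaves this step's barrier about the same.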